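The forecaster thought first of a cycloaddition in which both new bonds are made across a single saddle point. Before that reasoning is retold, what has to be known is who reacts with whom. The whole step is `[CH:4]#[N+:7][O-:2].COC(=O)[C:8](Cl)=[CH2:1]>>COC(=O)[C@@:8]1(Cl)[CH:4]=[N:7][O:2][CH2:1]1`, and partner A is `[CH:4]#[N+:7][O-:2]`, which bears O2, C4 and N7, and partner B is `[CH2:1]=[C:8](Cl)C(=O)OC`, which bears C1 and C8. The drawn structures show what must happen: C4-C8 forms, O2-C1 forms, and a ring of five atoms is closed. C8 carries the chlorine and the ester group, and C1 is a bare methylene end.

How high a climb did the forecaster picture? The forecaster reasoned that the small three-atom partner should meet an easy approach. It reasoned that chlorine and ester on one carbon would make the double bond a ready acceptor, and that the s-cis ester would stay conjugated with that double bond. It also assumed that the complex of the two partners would lie somewhat below the free molecules, so the barrier was expected to be counted from a slightly lowered start.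

What of the two distances? The forecaster argued that such additions would usually have the carbon-carbon contact tighter than the carbon-oxygen one. It thought that the load of two groups on the substituted carbon should stretch the carbon-carbon contact, and that their pull toward the terminal carbon should tighten the carbon-oxygen contact. The two distances were therefore expected to come close to each other. Finally, the forecaster reasoned that a strongly energy-releasing ring closure should have its saddle point early on the path.

Now to the calculation, one question at a time. Is the stationary point a true saddle point? The optimised structure has a single imaginary frequency of 477i cm-1. How far apart are the carbon atoms there? The geometry shows a C4-C8 distance of 2.20 Å at the transition state, against a C4-C8 distance of 1.50 Å at the product end of the path. On this contact, the blind forecast of 2.28 Å for C4-C8 at the transition state came out 0.08 Å too long, which counts as a hit. What does the oxygen end look like? Here the structure has an O2-C1 distance of 2.19 Å, to be set beside an O2-C1 distance of 1.44 Å at the product end of the path. The blind forecast of 2.25 Å for O2-C1 at the transition state came out 0.06 Å too long, which counts as a hit.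

A distance alone does not say how much bonding there is, and a measure is needed for that: the charges are IAO charges and the bond orders are of Wiberg's kind, in the IAO basis, at B3LYP-D3(BJ)/def2-SVP. By that measure, the bond order of C4-C8 at the transition state, 0.30, and that of O2-C1, 0.29, are about the same. Set against the whole change that each bond has to make, the two forming bonds have made 30% of their change in bond order on average at the transition state. The old multiple bonds can be asked the same thing: the analysis finds C8-C1 with a bond order of 1.55 and C4-N7 with a bond order of 2.16. Where on the path does that put the saddle point? The blind forecast that the transition state would be early holds: the transition state is early.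

What does it cost to get there? A convention has to be fixed before any energy is named: barriers are counted from the complex of the two partners; unless something else is named they are given in electronic energy, in the gas phase, at B3LYP-D3(BJ)/def2-TZVP//B3LYP-D3(BJ)/def2-SVP. Which partner pays for the deformation? Counted fragment by fragment, the electronic distortion energy of partner A at B3LYP-D3(BJ)/def2-SVP in the gas phase, 20.4 kcal/mol, is larger than that of partner B, 5.8 kcal/mol. What comes back from their contact is an electronic interaction energy of -15.0 kcal/mol between the two distorted partners at the transition state at B3LYP-D3(BJ)/def2-SVP in the gas phase. Does a surrounding medium matter? In the polar case, going from the gas phase to the SMD (solvation model based on density) continuum model of acetonitrile at B3LYP-D3(BJ)/def2-SVP, in electronic energy, moves the barrier, counted from the separated molecules, by 0.5 kcal/mol, which counts as about the same. How much is released at the far end? The path closes with a -32.9 kcal/mol reaction energy in electronic energy between the minima at the two ends of the path at B3LYP-D3(BJ)/def2-TZVP//B3LYP-D3(BJ)/def2-SVP in the gas phase. How much does the height depend on the method? One other functional yields a barrier of 19.3 kcal/mol in electronic energy above the complex of the two partners at ωB97X-D/def2-SVP//B3LYP-D3(BJ)/def2-SVP in the gas phase. And under the convention fixed above? There the climb comes out as a barrier of 17.1 kcal/mol in electronic energy above the complex of the two partners at B3LYP-D3(BJ)/def2-TZVP//B3LYP-D3(BJ)/def2-SVP in the gas phase. As to that height, the blind forecast of 12.0 kcal/mol for the barrier in electronic energy above the complex of the two partners at B3LYP-D3(BJ)/def2-TZVP//B3LYP-D3(BJ)/def2-SVP in the gas phase came out 5.1 kcal/mol too low. On the same geometries the more reliable ωB97M-V/def2-TZVP puts this step's reaction energy about 9 kcal/mol lower than B3LYP-D3(BJ)/def2-TZVP does, which would make it about -42 kcal/mol.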